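Trust only what the structures show, to begin with. At the reactant end of the path stand two molecules: a five-membered ring, `C1CC[Se]C1`, and a peracid bearing a trifluoromethyl group, `O=C(OO)C(F)(F)F`. Written with labels on the reacting atoms, the step is `C1CC[Se:6]C1.FC(F)(F)[C:7](=[O:8])[O:2][OH:3]>>C1CC[Se:6](=[O:3])C1.FC(F)(F)[C:7]([OH:8])=[O:2]`. The step drawn here, read from left to right, is an oxidation of a selenide to the selenoxide by a peracid.

Now read those labels with suspicion. Se6 is the ring atom, bonded to two carbons and to nothing else. In the acid, C7 carries the trifluoromethyl group, a double bond to O8 and a single bond to O2; O2 is bonded to O3, and O3 to H3. Compare the two sides of the drawing. Se6-O3 is a new bond, and so is H3-O8. O3-O2 breaks, and O3-H3 breaks. C7-O8 drops to a single bond, and O2-C7 rises to a double bond. So O3 passes from the acid to Se6, and H3 passes from O3 to O8. On the right of the arrow, Se6 keeps both carbons and carries O3 as a double bond, which gives `O=[Se]1CCCC1`; the acid has become `O=C(O)C(F)(F)F`.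

The drawing names the atoms that change partners. It is silent on the height of the climb and on the timing, and for those a calculation has to speak. The level is B3LYP-D3(BJ)/def2-SVP in the gas phase, the energies are given in electronic energy and a barrier is counted from the complex of the two partners, unless something else is named. The bond orders are of Wiberg's kind, in the IAO basis.

How high is the climb, then? The calculation gives a barrier of 7.6 kcal/mol at B3LYP-D3(BJ)/def2-SVP in the gas phase, in electronic energy, above the complex of the two partners. Beside it stands a barrier of 11.8 kcal/mol at ωB97M-V/def2-TZVP//B3LYP-D3(BJ)/def2-SVP in the gas phase, in electronic energy, above the complex of the two partners.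

And where on the path does that summit lie? The transition state lies at 14% of the stretch of the path in which the bonds change. How far have the bonds come there? Judged by how far the bond changes have come at the transition state, 13% on average (under 40% early, over 60% late), the transition state is early; the per cent of the stretch says where it lies on the way, which is another measure. Which stands further along at that summit, Se6-O3 or O3-H3? Se6-O3 is further along than O3-H3 at the transition state.

The claim to test is the passage of O3 from one partner to the other. What holds O3 to Se6 and to O2 at the next point worth checking? Once 26% of the stretch of the path in which the bonds change lies behind, the electronic energy at B3LYP-D3(BJ)/def2-SVP in the gas phase has come to 6.8 kcal/mol above the complex of the two partners; Se6-O3 measures 2.37 Å (bond order 0.42), H3-O8 measures 1.88 Å (0.08), O3-H3 measures 0.99 Å (0.78), O3-O2 measures 1.79 Å (0.53).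

H3 has its own bonds to answer for. Do O3-O2 and O3-H3 change together, or one after the other? Along the path O3-H3 lags behind O3-O2. And do H3-O8 and O3-H3 keep pace, or does one go on alone? Along the path H3-O8 and O3-H3 change together.

One more check, on H3 and O8: how far apart do they stand, and what is left of O3-O2? Once 75% of the stretch of the path in which the bonds change lies behind, the electronic energy at B3LYP-D3(BJ)/def2-SVP in the gas phase has come to 6.0 kcal/mol below the complex of the two partners; Se6-O3 measures 1.83 Å (bond order 0.89), H3-O8 measures 1.75 Å (0.17), O3-H3 measures 1.04 Å (0.68), O3-O2 measures 2.32 Å (0.08). The point at 75% of that stretch is not the path's end: its energy stands 36.2 kcal/mol above the minimum at the product end of the path. The calculated step has a -42.2 kcal/mol reaction energy at B3LYP-D3(BJ)/def2-SVP in the gas phase, in electronic energy, between the minima at the two ends of the path.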